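Notes to self. Start from the drawing: `O=C(c1ccc[n:7][c:4]1[N:6]=[N+:5]=[N-:3])C(F)(F)F>>O=C(c1ccc[n:7]2[n:3][n:5][n:6][c:4]12)C(F)(F)F`. The azide group sits on C4, and C4 has the ring nitrogen N7 on one side. On its other side stands the ring carbon that bears the trifluoroacetyl group. N6 is the azide nitrogen bonded to C4, N5 the middle one, N3 the terminal one. The new bond is N7-N3, and its two ends are already linked through N5, N6 and C4. The product as drawn has a five-membered ring of four nitrogens and one carbon, fused to the six-membered ring.

As drawn, from left to right, this step is an azide-tetrazole ring closure.

From the structures one would expect the trifluoroacetyl group to weigh on both the barrier and the reaction energy. The forecaster reasoned that this group would draw electron density out of the ring and make N7 a poorer nucleophile toward N3. That should push the barrier above that of the same closure on an unsubstituted ring. The forecaster expected the bicyclic product to gain from its delocalized system. It reasoned that the electron-poor ring would dislike the positive character placed on N7, and that this penalty would nearly cancel the gain. The step should then end close to thermoneutral, slightly on the product side.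

Time to put heights on all this. What follows is electronic energy at ωB97M-V/def2-TZVP on geometries from B3LYP-D3(BJ)/def2-SVP in the gas phase wherever nothing else is named, with each barrier counted from the reactant at its lowest located minimum. Closing N7-N3 takes a barrier in electronic energy above the reactant at its lowest located minimum at ωB97M-V/def2-TZVP//B3LYP-D3(BJ)/def2-SVP in the gas phase that comes to 20.4 kcal/mol. The blind forecast of 23.0 kcal/mol for the barrier in electronic energy above the reactant at its lowest located minimum at ωB97M-V/def2-TZVP//B3LYP-D3(BJ)/def2-SVP in the gas phase was 2.6 kcal/mol too high.

That is one saddle point in one kind of energy, and the same point can be quoted in others. Counting zero-point energy, the step shows a barrier in electronic energy with zero-point energy above the reactant at its lowest located minimum at ωB97M-V/def2-TZVP//B3LYP-D3(BJ)/def2-SVP in the gas phase that comes to 19.9 kcal/mol. Enthalpy gives a barrier in enthalpy above the reactant at its lowest located minimum at ωB97M-V/def2-TZVP//B3LYP-D3(BJ)/def2-SVP in the gas phase that comes to 19.3 kcal/mol. For free energy with harmonic vibrations, the step has a barrier in free energy (harmonic, 1 atm) above the reactant at its lowest located minimum at ωB97M-V/def2-TZVP//B3LYP-D3(BJ)/def2-SVP in the gas phase that comes to 20.6 kcal/mol. Switching to the other standard state leaves a barrier in free energy (harmonic, 1 M) above the reactant at its lowest located minimum at ωB97M-V/def2-TZVP//B3LYP-D3(BJ)/def2-SVP in the gas phase that comes to 20.6 kcal/mol.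

The treatment of low modes after Grimme gives each vibration an entropy between that of a harmonic oscillator and that of a free rotor, closer to the rotor the softer the vibration, while zero-point energy and enthalpy stay harmonic. With that treatment the same saddle point carries a barrier in free energy (low modes after Grimme, 1 atm) above the reactant at its lowest located minimum at ωB97M-V/def2-TZVP//B3LYP-D3(BJ)/def2-SVP in the gas phase that comes to 20.5 kcal/mol. Its counterpart at the other standard state is a barrier in free energy (low modes after Grimme, 1 M) above the reactant at its lowest located minimum at ωB97M-V/def2-TZVP//B3LYP-D3(BJ)/def2-SVP in the gas phase that comes to 20.5 kcal/mol.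

Now to where the step leads. The path ends with a -3.9 kcal/mol reaction energy in electronic energy between the minima at the two ends of the path at ωB97M-V/def2-TZVP//B3LYP-D3(BJ)/def2-SVP in the gas phase. Its two ends also carry a 1.6 kcal/mol reaction energy in electronic energy between the minima at the two ends of the path at B3LYP-D3(BJ)/def2-SVP in the gas phase. The relaxed molecules show a -3.8 kcal/mol reaction energy in electronic energy between the separate, relaxed molecules of the two sides at ωB97M-V/def2-TZVP//B3LYP-D3(BJ)/def2-SVP in the gas phase. The blind forecast of -1.0 kcal/mol for the reaction energy in electronic energy between the separate, relaxed molecules of the two sides at ωB97M-V/def2-TZVP//B3LYP-D3(BJ)/def2-SVP in the gas phase was 2.8 kcal/mol too high.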